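`C=C/[CH:1]=[N+:6](/C)[O-:3].C[C:9](C(=O)C(F)(F)F)=[CH2:8]`

Five atoms make up the ring in which the bonds change: C1, N6 and O3 in one molecule, C8 and C9 in the other. In the one, C1 carries a vinyl group and a hydrogen and is doubly bonded to N6; N6 carries a methyl group and a formal positive charge; O3 is singly bonded to N6 and carries a formal negative charge. In the other, C9 carries a methyl group and a trifluoroacetyl group and is doubly bonded to C8, a methylene end. The reaction as drawn is `C=C/[CH:1]=[N+:6](/C)[O-:3].C[C:9](C(=O)C(F)(F)F)=[CH2:8]>>C=C[C@@H:1]1[N:6](C)[O:3][CH2:8][C@:9]1(C)C(=O)C(F)(F)F`.

As drawn, from left to right, this step is a 1,3-dipolar cycloaddition of a nitrone to an alkene.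

Two bonds form, C1-C9 and O3-C8, and a ring closes that holds N6 and O3 side by side. C1-N6 drops to a single bond, and C9-C8 drops to a single bond. In the drawing, N6-O3 is a single bond on both sides. C1 keeps its vinyl group, and C9 becomes a ring carbon that holds its methyl and trifluoroacetyl groups. The transition state in the calculation is exo, and s-cis at the carbonyl group on C9.

Energies and bond orders now carry the account along the path. Unless something else is named, an energy here is an electronic energy at B3LYP-D3(BJ)/def2-SVP in the gas phase and a barrier is counted from the complex of the two partners. The bond orders are of Wiberg's kind, in the IAO basis. Start with the atoms that must join, C1 with C9 and O3 with C8: 1% into the stretch of the path in which the bonds change, the electronic energy at B3LYP-D3(BJ)/def2-SVP in the gas phase stands at 3.6 kcal/mol above the complex of the two partners; C1-C9 is 2.98 Å long (bond order 0.03), O3-C8 is 2.35 Å long (0.12).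

Do C1-C9 and O3-C8 change together, or one after the other? Along the path C1-C9 lags behind O3-C8. At which points of the stretch does each bond reach the middle of its change? O3-C8 has made half of its change by 39% of the stretch of the path in which the bonds change, and C1-C9 has made half of its change by 70% of that stretch. Along the path the bonds change in one stage.

Where does the transition state lie? The transition state comes at 48% of the stretch of the path in which the bonds change. How far have the forming bonds come by then? The two forming bonds have made 45% of their change in bond order at the transition state, on average: by that measure (under 40% early, over 60% late) it is central; where it lies on the way, in per cent of the stretch, is another measure. Which of the two has come further? At the transition state, O3-C8 is further along than C1-C9.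

How high is that point? The transition state of this step carries a 14.6 kcal/mol barrier in electronic energy above the complex of the two partners at B3LYP-D3(BJ)/def2-SVP in the gas phase. Beside it stands a 16.2 kcal/mol barrier in electronic energy above the complex of the two partners at ωB97M-V/def2-TZVP//B3LYP-D3(BJ)/def2-SVP in the gas phase.

Now look again at C1, C9, O3 and C8, at the transition state itself: 48% into the stretch of the path in which the bonds change, the electronic energy at B3LYP-D3(BJ)/def2-SVP in the gas phase stands at 14.6 kcal/mol above the complex of the two partners; C1-C9 is 2.51 Å long (bond order 0.23), O3-C8 is 1.69 Å long (0.64). The path goes on beyond the point at 48% of that stretch: the energy there is still 21.5 kcal/mol above the minimum at the product end of the path. The step has a -6.9 kcal/mol reaction energy in electronic energy between the minima at the two ends of the path at B3LYP-D3(BJ)/def2-SVP in the gas phase. On the same geometries the more reliable ωB97M-V/def2-TZVP gives this step a reaction energy of -16.7 kcal/mol.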